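`C=[CH:6][N:3](O)[CH2:2][O:9]C`

Bonds to make and break: C6-O9, N3-C6 and C2-O9, as read off `C=[CH:6][N:3](O)[CH2:2][O:9]C>>O[N:3]=[CH2:2].C=[CH:6][O:9]C`. In this step a carbon-oxygen bond forms, a carbon-nitrogen bond breaks, a carbon-oxygen bond breaks and a carbon-nitrogen single bond becomes a double bond; the steps of its class, steps that start from one molecule, taken from two public data sets and computed anew, all share this pattern of bonds between the same elements. The class takes in which changing bonds share an atom and leaves out all else in a structure; in size the members go up to 10 non-hydrogen atoms. Reactant to start with: one open chain, no ring, every atom neutral as drawn. N3 is the branch point: it carries a hydroxyl group, the vinyl group through C6, and the methylene carbon C2. C6 is the inner vinyl carbon, with one hydrogen and a double bond to the terminal methylene. C2 has two hydrogens and bridges N3 and O9. O9 is an ether oxygen whose other neighbour is a methyl group. The vinyl carbon C6 has to change partners: N3-C6 breaks and C6-O9 forms. At the saddle point the reacting atoms C2, N3, C6 and O9 form a ring of four atoms. C2-O9 breaks as well, which splits the chain into two molecules. One is methyl vinyl ether, where O9 now bears C6 in place of C2. The other is the oxime of formaldehyde: C2-N3 rises to a double bond, C2 is a methylene end, and N3 bears only that double bond and its hydroxyl group. In this class one molecule passes through the saddle point; its barriers here are measured from the minimum at the reactant end of the path, at B3LYP-D3(BJ)/def2-SVP, gas phase, on that level's own geometries and harmonic frequencies. The energy that vibrations keep at absolute zero, the zero-point energy, differs between starting point and saddle point: that difference is added to the electronic barrier. A correction of -3.5 kcal/mol leads from this step's barrier of 79.4 kcal/mol in electronic energy to 75.9 kcal/mol with zero-point energy. In the 134 steps counted for this class the median correction is -3.2 kcal/mol, four in five from -4.0 kcal/mol to -2.3 kcal/mol; this step's correction lies inside that range. A margin of 0.9 kcal/mol around the electronic barrier less 3.2 kcal/mol took in at least four in five of these steps: keep it for a further step. Checked on this step itself: 76.2 kcal/mol from the rule, 75.9 kcal/mol from the calculation, a distance of 0.3 kcal/mol, inside the margin.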